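`CCO[C:8]1=[CH:4][CH:7]=[CH:3][C:5](C)(C)[S:6]1>>CCO[C:8](/[CH:4]=[CH:7]\[CH:3]=[C:5](C)C)=[S:6]`

`C[C:5]1(C)[CH:3]=[CH:7][CH:4]=[C:8](C2CCC2)[S:6]1>>C[C:5](C)=[CH:3]/[CH:7]=[CH:4]\[C:8](C1CCC1)=[S:6]`

The two reactions shown share their class: either one, taken from left to right as drawn, is a six-electron ring opening of a 2H-thiopyran, in which the bond from sulfur to the saturated ring carbon breaks, to an open-chain thiocarbonyl compound with a cis middle double bond.

The ethoxy member has an ethoxy group on C8, the cyclobutyl member a cyclobutyl group on C8, and this one group is the single change between the two structures. The left-hand side of each reaction is a six-membered ring of one sulfur and five carbons. In that ring, C4-C8 and C3-C7 are drawn as double bonds, and C5 is the saturated carbon bonded to S6. The right-hand side of each reaction is an open chain running from S6 through C8, C4, C7 and C3 to C5, with S6 at one terminus as the sulfur of a thiocarbonyl group. In both reactions S6-C5 breaks, so the ring is gone. S6-C8 rises to a double bond, C5-C3 rises to a double bond, and C4-C7 rises to a double bond. C4-C8 drops to a single bond, and C3-C7 drops to a single bond. On each side the changed group is attached directly to C8, an atom whose bonds change, and C8 is bonded to S6, one end of the bond that breaks.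

Both reaction energies are defined alike: the difference between the reactant and the product, each at its lowest located minimum, with the left-hand side subtracted; structures are not part of the comparison: reactants and products are those optimised at B3LYP-D3(BJ)/def2-SVP for both levels; reaction energies are ranked with their signs, the more negative being the lower, and not ranked at 1.0 kcal/mol or less apart; what is compared throughout is the electronic reaction energy in the gas phase.

At B3LYP-D3(BJ)/def2-SVP the ethoxy member shows a reaction energy of -1.3 kcal/mol, the cyclobutyl member one of 12.3 kcal/mol: a difference of 13.6 kcal/mol, and the ethoxy member lies lower.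

At B3LYP-D3(BJ)/def2-TZVP the reaction energy of the ethoxy member is -0.9 kcal/mol and that of the cyclobutyl member 12.0 kcal/mol, so that the ethoxy member lies 12.9 kcal/mol lower.

The cyclobutyl member's reaction energy less the ethoxy member's equals the energy of an exchange on paper, in which the cyclobutyl member's reaction runs forwards and the ethoxy member's backwards.

The shifts from B3LYP-D3(BJ)/def2-SVP to B3LYP-D3(BJ)/def2-TZVP are +0.4 kcal/mol (the ethoxy member) and -0.3 kcal/mol (the cyclobutyl member); with its sign, the difference is +13.6 kcal/mol before and +12.9 kcal/mol after the change, 0.7 kcal/mol apart.

For this class the count runs over 263 pairs, which draw on 242 reactions: the median sizes are 0.6 kcal/mol for the shift of a reaction energy and 0.4 kcal/mol for the change of a difference; in eight pairs out of ten the change stays at 0.7 kcal/mol or less; of 222 pairs with a lower member at B3LYP-D3(BJ)/def2-SVP, that member is still the lower at B3LYP-D3(BJ)/def2-TZVP in 216, the other one in none, and the call is too close in 6; this pair was itself counted for the class.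

If a further pair from the class is to be judged, the difference at B3LYP-D3(BJ)/def2-SVP serves as the estimate at B3LYP-D3(BJ)/def2-TZVP, to within 0.7 kcal/mol eight times out of ten; in 216 of the 222 ranked pairs the lower member stays the same; for a single reaction energy the median shift is 0.6 kcal/mol: above a difference's 0.4 kcal/mol, yet under twice that; agreement between the two settings is counted; the accuracy of either level is a separate matter.

This pair's own difference changes by 0.7 kcal/mol between the two settings, within the rule's 0.7 kcal/mol; and the ethoxy member keeps the lower reaction energy from B3LYP-D3(BJ)/def2-SVP to B3LYP-D3(BJ)/def2-TZVP.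

How often such an estimate holds was counted on some computed cases of the class; for further cases it may hold less often.

B3LYP-D3(BJ)/def2-TZVP puts the reaction energies too low: on the same geometries ωB97M-V/def2-TZVP gives +5.5 kcal/mol for the ethoxy member and +18.9 kcal/mol for the cyclobutyl member. In electronic energy the step for the ethoxy member is therefore uphill, not downhill.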